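Notes to self, starting from the drawing: `FC(F)[CH2:3][OH:8].C[C:4](C)=[N:9]CC#N>>FC(F)[CH:3]=[O:8].C[CH:4](C)[NH:9]CC#N`. The alcohol `[OH:8][CH2:3]C(F)F` has a hydroxyl group and two hydrogens on C3, and the neighbouring carbon carries two fluorines. The imine `C[C:4](C)=[N:9]CC#N` has two methyl groups on C4, and N9 carries the cyanomethyl group. Its counterpart `CC[N:9]=[C:4](C)C` is the same imine with an ethyl group on N9. The alcohol is the same in both members. The one change sits right on a reacting atom, N9, and the cyano group stands one methylene away from it. H3 has to go from C3 to C4, and H8 from O8 to N9. H3-C4 and H8-N9 form, H3-C3 and O8-H8 break, C3-O8 rises to a double bond and C4-N9 drops to a single bond.

The forecaster reasoned that the cyanomethyl group would pull electron density away from N9 through the methylene. It thought this should make C4 a better acceptor for the incoming hydride. N9 would also become a poorer base, and that should make accepting H8 a little harder. The ethyl group was thought to donate density into the imine and leave C4 less electrophilic. The forecaster judged the hydride half to be the more demanding one, with the two fluorines making C3 reluctant to give H3 up. It expected the activation of C4 to outweigh the lost basicity at N9, so the cyanomethyl member should have the lower barrier. The forecaster reasoned that the cyano group would act through one saturated carbon, and it judged the size of the gap from that.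

The level is ωB97M-V/def2-TZVP//B3LYP-D3(BJ)/def2-SVP in the gas phase, the energies are given in electronic energy and a barrier is counted from the separated molecules, unless something else is named. The blind forecast that the cyanomethyl member would have the lower barrier does not hold: the barrier in electronic energy above the separated molecules at ωB97M-V/def2-TZVP//B3LYP-D3(BJ)/def2-SVP in the gas phase for the cyanomethyl member, 30.1 kcal/mol, is higher than that for the ethyl member, 25.0 kcal/mol. On the size of the gap, the blind forecast of 2.0 kcal/mol for the gap by which the cyanomethyl member would lie below the other, both barriers taken in electronic energy above the separated molecules at ωB97M-V/def2-TZVP//B3LYP-D3(BJ)/def2-SVP in the gas phase, came out 7.1 kcal/mol too large. Between the two members, the barrier in electronic energy above the separated molecules at ωB97M-V/def2-TZVP//B3LYP-D3(BJ)/def2-SVP in the gas phase of the cyanomethyl member lies 5.1 kcal/mol above that of the ethyl member.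

Now the transition states, one bond at a time. The bond orders are of Wiberg's kind, in the IAO basis, at B3LYP-D3(BJ)/def2-SVP. The group stands on N9. The next bond to ask about is H8-N9. H8-N9 at the transition state of the ethyl member, 1.06 Å, is shorter than that bond at the transition state of the cyanomethyl member, 1.12 Å. The share of its change in bond order that H8-N9 has made at the transition state of the cyanomethyl member, 68%, is smaller than that at the transition state of the ethyl member, 79%.

H8 leaves O8 in O8-H8, the bond to look at now. O8-H8 at the transition state of the cyanomethyl member, 1.42 Å, is shorter than that bond at the transition state of the ethyl member, 1.62 Å, and the share of its change in bond order that O8-H8 has made at the transition state of the cyanomethyl member, 69%, is smaller than that at the transition state of the ethyl member, 81%. Inside each member, at the transition state of the ethyl member, O8-H8 and H8-N9 are about equally far along, and O8-H8 and H8-N9 are about equally far along at the transition state of the cyanomethyl member.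

Then H3, on its way between C3 and C4. The two members are about the same in the H3-C4 distance, the H3-C3 distance, the share of its change in bond order that H3-C4 has made and the share of its change in bond order that H3-C3 has made, all at the transition state. Setting the two hydrogens side by side, at the transition state of the ethyl member, H8-N9 is further along than H3-C4, and H8-N9 is further along than H3-C4 at the transition state of the cyanomethyl member. The transition state is central in both members.

As for where the step ends, the reaction energy in electronic energy between the separate, relaxed molecules of the two sides at ωB97M-V/def2-TZVP//B3LYP-D3(BJ)/def2-SVP in the gas phase for the ethyl member, 5.0 kcal/mol, is higher than that for the cyanomethyl member, 3.4 kcal/mol. For comparison, the barrier in electronic energy above the separated molecules at B3LYP-D3(BJ)/def2-SVP in the gas phase for the ethyl member, 13.3 kcal/mol, is lower than that for the cyanomethyl member, 18.1 kcal/mol.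

Does the share of its change in bond order that H8-N9 has made at the transition state go along with the barrier here?

In this pair the lower barrier in electronic energy above the separated molecules at ωB97M-V/def2-TZVP//B3LYP-D3(BJ)/def2-SVP in the gas phase goes with the larger share of its change in bond order that H8-N9 has made at the transition state.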